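`Fc1ccc([C:8]#[N+:7][CH2-:1])cc1.C[C@@H](Br)[CH:4]=[O:5]`

Which bonds have to be made and broken between C8, C4, C1 and O5 in `Fc1ccc([C:8]#[N+:7][CH2-:1])cc1.C[C@@H](Br)[CH:4]=[O:5]>>C[C@@H](Br)[C@@H:4]1[C:8](c2ccc(F)cc2)=[N:7][CH2:1][O:5]1`, and what does each molecule carry at those atoms?

As drawn, from left to right, this step is a 1,3-dipolar cycloaddition of a nitrile ylide to a carbonyl group.

Two new bonds have to be made, C8-C4 and C1-O5. No bond is gone outright on the product side. C4-O5 drops to a single bond, and the link between C8 and N7, drawn triple on the left, is drawn double on the right.

One reactant, `[CH2-:1][N+:7]#[C:8]c1ccc(F)cc1`, is the nitrile ylide, with the chain C8, N7, C1. N7 carries a formal positive charge, and C1, a methylene end, carries a formal negative charge. C8 bears a benzene ring with a fluorine para to the point of attachment. The other reactant, `C[C@@H](Br)[CH:4]=[O:5]`, is an aldehyde whose carbonyl group is made up of C4 and O5. C4 carries one hydrogen and a stereocentre that holds a bromine and a methyl group. O5 has C4 as its sole neighbour on the left and takes C1 as a second neighbour on the right.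

The product, `C[C@@H](Br)[C@H:4]1[O:5][CH2:1][N:7]=[C:8]1c1ccc(F)cc1`, is one neutral molecule containing a five-membered ring of one oxygen, one nitrogen and three carbons. The formal charges of N7 and C1 are absent from it. C4 is a new stereocentre, drawn with a defined configuration.

The two reaction energies told here are taken between the separate, relaxed molecules of the two sides, as the product side's energy less the reactant side's; a single level serves throughout, B3LYP-D3(BJ)/def2-SVP in the gas phase, for geometries and harmonic frequencies too; in this class two molecules become one; free energies are for ideal gases at 298.15 K, each species at 1 atm. This step's reaction energy is -57.0 kcal/mol in electronic energy and -37.1 kcal/mol in free energy: a correction of +19.9 kcal/mol. By itself the entropy term is +15.5 kcal/mol: of two molecules' translation and rotation only one molecule's is left in the product; beside the entropy term stands +4.4 kcal/mol of zero-point energy and thermal enthalpy. Whatever the class, over 22,021 computed steps in which two molecules become one, the largest with 28 non-hydrogen atoms, around a median of +18.1 kcal/mol, four in five of the corrections lie from +16.1 kcal/mol to +19.7 kcal/mol; a step of an unknown class can go by this: add 18.1 kcal/mol to its electronic reaction energy, give or take 2.0 kcal/mol. That count is mostly of cycloadditions, though, and a whole class of any kind can lie outside its margin, often at about 15 kcal/mol. For the 51 steps counted in this class alone the correction has a median of +19.9 kcal/mol and spans +18.4 kcal/mol to +20.6 kcal/mol in four cases of five; the step told here stands inside that range. On a further step of the class the estimate of the reaction energy in free energy is its electronic reaction energy plus 19.9 kcal/mol, give or take 1.5 kcal/mol (how far that range reaches from its median); it is the correction's spread that the margin measures: how accurate the reaction energy is at this level is another matter. On this step the coarser rule gives -38.9 kcal/mol against -37.1 kcal/mol computed: 1.8 kcal/mol apart, inside the coarser rule's margin of 2.0 kcal/mol. The class's rule on this step: -57.0 kcal/mol plus 19.9 kcal/mol gives -37.1 kcal/mol, which is the computed value to the tenth; the nearer estimate is the class's.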